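The acetyl member: `CC(=O)/[CH:3]=[CH:1]/[CH:7]=[CH2:8].C=C[CH:9]=[O:6]>>C=C[C@@H:9]1[CH2:8][CH:7]=[CH:1][C@@H:3](C(C)=O)[O:6]1`

The methyl member: `C/[CH:3]=[CH:1]/[CH:7]=[CH2:8].C=C[CH:9]=[O:6]>>C=C[C@H:9]1[CH2:8][CH:7]=[CH:1][C@H:3](C)[O:6]1`

As drawn, from left to right, either reaction is a hetero-Diels-Alder reaction of a diene with a heterodienophile.

Same in both: the partner, an unsaturated aldehyde whose carbon C9 carries the carbonyl oxygen O6 and a vinyl group, and the four-carbon diene chain C8, C7, C1, C3, with a methylene end at C8 and double bonds C8-C7 and C1-C3. Of the partner, the carbon-oxygen double bond C9-O6 is what reacts. Two new bonds form in each reaction, C8-C9 and C3-O6. Nothing is drawn as breaking outright: C8-C7, C1-C3 and C9-O6 each drops to a single bond, and C7-C1 rises to a double bond. What changes between the two is the group on C3. In the acetyl member, C3 carries an acetyl group, joined through its carbonyl carbon; in the methyl member, it carries a methyl group. C3 is itself a reacting atom, the one that gains the bond to O6, so the varied group sits directly on a bond-forming atom. Each product is a six-membered ring of O6, C3, C1, C7, C8 and C9, with the ring double bond at C7-C1. The vinyl group ends up on C9, and the varied group stays on C3, so these two flank O6.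

The kind of energy and the medium stay the same throughout: electronic energy, in the gas phase; a gap is called only where it is larger than 1.0 kcal/mol; for either member a barrier is the height above the separated molecules; the geometries come from B3LYP-D3(BJ)/def2-SVP for both levels.

For the acetyl member the barrier at B3LYP/def2-SVP is 31.4 kcal/mol, for the methyl member it is 27.8 kcal/mol; between the two lies a gap of 3.6 kcal/mol, the methyl member being the lower.

At B3LYP-D3(BJ)/def2-SVP one finds a barrier of 23.8 kcal/mol for the acetyl member and of 20.5 kcal/mol for the methyl member; the gap is 3.3 kcal/mol, and the lower barrier is the methyl member's.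

From B3LYP/def2-SVP to B3LYP-D3(BJ)/def2-SVP the acetyl member's barrier moves by -7.6 kcal/mol and the methyl member's by -7.3 kcal/mol; the gap, the methyl member's barrier less the acetyl member's, goes from -3.6 kcal/mol to -3.3 kcal/mol: a move of 0.3 kcal/mol.

For the 509 pairs counted in this class, which 516 reactions make up, the sizes of the moves have these medians: 7.2 kcal/mol for a barrier, 0.3 kcal/mol for a gap; for eight of ten gaps the move is 0.8 kcal/mol or less; of the 349 pairs whose gap is called at B3LYP/def2-SVP, the order is kept at B3LYP-D3(BJ)/def2-SVP by 322, turned round by 2 and too close to call for 25; this pair is one of those counted.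

Turning to a further pair of the class, the gap at B3LYP-D3(BJ)/def2-SVP is estimated as the gap at B3LYP/def2-SVP, plus or minus 0.8 kcal/mol in eight cases of ten; against a gap's 0.3 kcal/mol, a barrier's own median move is 7.2 kcal/mol: twice as much or more; the 0.8 kcal/mol comes from the spread of the gaps' moves and holds nothing of the error of either level.

Worked on this pair: a move of 0.3 kcal/mol, within the 0.8 kcal/mol that eight of ten keep; and the order stands: the lower barrier is the methyl member's at B3LYP/def2-SVP and at B3LYP-D3(BJ)/def2-SVP.

How often such an estimate holds was counted on some computed cases of the class; for further cases it may hold less often.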